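Let us start with what is drawn on the board. The first molecule is the nitrone `C/[CH:9]=[N+:7](/C)[O-:5]`. C9 carries one methyl group and one hydrogen and is double-bonded to N7. N7 carries the formal positive charge and a second methyl group, and O5 sits on N7 with the formal negative charge. The second molecule is the trans alkene `C/[CH:6]=[CH:3]/C`. C6 and C3 share the double bond, and each carries one methyl group and one hydrogen. So every carbon that reacts bears a methyl group, and the nitrogen between C9 and O5 bears one too.

Now we draw the reaction as a whole: `C/[CH:9]=[N+:7](/C)[O-:5].C/[CH:6]=[CH:3]/C>>C[C@H:9]1[N:7](C)[O:5][C@H:3](C)[C@H:6]1C`. C9-C6 forms and O5-C3 forms, so a ring of five atoms closes through C9, N7, O5, C3 and C6. C9-N7 drops to a single bond, and C6-C3 drops to a single bond. Both paths make these same two new bonds. They part at the product: path 1 ends at `C[C@H:6]1[C@H:3](C)[O:5][N:7](C)[C@@H:9]1C` and path 2 ends at `C[C@H:6]1[C@@H:9](C)[N:7](C)[O:5][C@@H:3]1C`. When we compare the labelled drawings, C9 keeps its configuration, and the configurations at C3 and C6 are reversed from one product to the other.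

What would one expect from the drawings alone? The forecaster reasoned that the two paths would be two facial approaches of the same pair of molecules. The forecaster thought that nothing electronic would distinguish them. It expected that repulsion between substituents across the forming bonds would set the barrier. The forecaster argued that the worst contact would be a methyl eclipsing a methyl across the forming C9-C6 bond. It expected path 2 to have that contact and to place the C3 methyl over the methyl on N7 as well. It expected that path 1 would put the C6 methyl over the methyl on N7, a more distant relation. The forecaster reasoned that the C3 methyl of path 1 would share a face with the C9 methyl and would hardly interact with it across the ring. The forecaster expected that path 1 would have the lower barrier, and it guessed a size for the gap.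

We fix our footing: here the level is ωB97M-V/def2-TZVP//B3LYP-D3(BJ)/def2-SVP in the gas phase, energies are told in electronic energy and a barrier is measured from the separated molecules, save where something else is named. On the order of the two barriers, the blind forecast that path 1 would have the lower barrier holds: the barrier in electronic energy above the separated molecules at ωB97M-V/def2-TZVP//B3LYP-D3(BJ)/def2-SVP in the gas phase on path 2, 20.4 kcal/mol, is higher than that on path 1, 17.3 kcal/mol. The blind forecast of 1.5 kcal/mol for the gap by which path 1 would lie below the other, both barriers taken in electronic energy above the separated molecules at ωB97M-V/def2-TZVP//B3LYP-D3(BJ)/def2-SVP in the gas phase, came out 1.6 kcal/mol too small, which counts as a hit. In the calculation, path 1 is favoured over path 2, of the paths computed, and the barrier in electronic energy above the separated molecules at ωB97M-V/def2-TZVP//B3LYP-D3(BJ)/def2-SVP in the gas phase of path 1 lies 3.1 kcal/mol below that of path 2.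

Now we walk along each path to its saddle point, with one definition on the board for what comes next: charges are IAO charges and bond orders are Wiberg bond orders in the IAO basis, at B3LYP-D3(BJ)/def2-SVP. The optimised structure on path 2 has lengths of 2.21 Å for C9-C6 and 2.13 Å for O5-C3 at the transition state of path 2. In that same structure, C9-C6 and O5-C3 are about equally far along at the transition state of path 2. Path 1 shows lengths of 2.16 Å for C9-C6 and 2.14 Å for O5-C3 at the transition state of path 1. For the new bond at C9, C9-C6 at the transition state of path 1, 2.16 Å, is shorter than that bond at the transition state of path 2, 2.21 Å. We move down the board to the other new bond and the charges: the two paths are about the same in the O5-C3 distance, the charge on C9, the charge on O5, the charge on C6 and the charge on C3, all at the transition state. As for where the saddle points stand on their paths, the transition state is early in both paths.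

We turn to the two ends of the paths, where the reaction energy in electronic energy between the separate, relaxed molecules of the two sides at ωB97M-V/def2-TZVP//B3LYP-D3(BJ)/def2-SVP in the gas phase on path 2, -33.0 kcal/mol, and that on path 1, -32.2 kcal/mol, are about the same. Finally we go to the method that built the geometries, where the barrier in electronic energy above the separated molecules at B3LYP-D3(BJ)/def2-SVP in the gas phase on path 2, 14.3 kcal/mol, is higher than that on path 1, 11.5 kcal/mol.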